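The question: for the step `CC(C)[C:3]#[N+:6][O-:5].FC(F)(F)[C:4]#[CH:9]>>CC(C)[c:3]1[n:6][o:5][cH:9][c:4]1C(F)(F)F`, how high is the barrier, and how far does that number differ from level to level on one set of optimised structures?

Two bonds have to be made, C3-C4 and O5-C9, and no connection between atoms has to be broken. C3-N6 and C4-C9 are drawn as triple bonds on the left, and both stand as ring bonds on the right, beside N6-O5. The step drawn here, read from left to right, is a 1,3-dipolar cycloaddition of a nitrile oxide to an alkyne. C3 carries the isopropyl group and C4 carries the trifluoromethyl group, so the new bond C3-C4 puts these two groups on neighbouring ring atoms. C9 keeps its hydrogen and is joined to O5. The drawn reactant has a positive formal charge on N6 and a negative one on O5, and the drawn product has no formal charges. At the saddle point the reacting atoms form a ring of five atoms.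

The saddle point and the minima on both sides were optimised at B3LYP-D3(BJ)/def2-SVP, and every other level here is a single point on those geometries. The setting, unless another is named: electronic energy, B3LYP-D3(BJ)/def2-SVP, the gas phase, with a barrier measured from the separated molecules. What does each single point do to the barrier, and what barrier does each level give?

The calculation finds that, with B3LYP-D3(BJ)/def2-SVP as the reference, B3LYP-D3(BJ)/def2-TZVP//B3LYP-D3(BJ)/def2-SVP gives a barrier, counted from the separated molecules, that is 4.0 kcal/mol higher, in electronic energy in the gas phase. On the same geometries, with B3LYP-D3(BJ)/def2-SVP as the reference, M06-2X/def2-TZVP//B3LYP-D3(BJ)/def2-SVP gives a barrier, counted from the separated molecules, that is 7.8 kcal/mol higher, in electronic energy in the gas phase. For the remaining single point, with B3LYP-D3(BJ)/def2-SVP as the reference, PBE0-D3(BJ)/def2-TZVP//B3LYP-D3(BJ)/def2-SVP gives a barrier, counted from the separated molecules, that is 3.7 kcal/mol higher, in electronic energy in the gas phase.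

Now the barriers themselves, in the same order of levels. In the calculation, the barrier in electronic energy above the separated molecules in the gas phase, always with the saddle point and the minima on both sides as optimised at B3LYP-D3(BJ)/def2-SVP, comes to 4.7 kcal/mol at B3LYP-D3(BJ)/def2-SVP, 8.7 kcal/mol at B3LYP-D3(BJ)/def2-TZVP, 12.5 kcal/mol at M06-2X/def2-TZVP and 8.4 kcal/mol at PBE0-D3(BJ)/def2-TZVP.

What energy separates the two sides of the step at each of these levels? The calculation assigns the step a reaction energy that comes to -88.0 kcal/mol in electronic energy between the separate, relaxed molecules of the two sides at B3LYP-D3(BJ)/def2-SVP in the gas phase. With the basis set of the single points, the same functional yields a reaction energy that comes to -80.4 kcal/mol in electronic energy between the separate, relaxed molecules of the two sides at B3LYP-D3(BJ)/def2-TZVP//B3LYP-D3(BJ)/def2-SVP in the gas phase. The two remaining single points yield a reaction energy that comes to -85.1 kcal/mol in electronic energy between the separate, relaxed molecules of the two sides at M06-2X/def2-TZVP//B3LYP-D3(BJ)/def2-SVP in the gas phase, and a reaction energy that comes to -89.9 kcal/mol in electronic energy between the separate, relaxed molecules of the two sides at PBE0-D3(BJ)/def2-TZVP//B3LYP-D3(BJ)/def2-SVP in the gas phase.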